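Look at the two molecules as drawn before you say anything about energies: `CC(=O)Oc1ccc([C:1]#[N+:4][S-:6])cc1.CO[CH:7]=[CH2:2]>>CO[C@H:7]1[S:6][N:4]=[C:1](c2ccc(OC(C)=O)cc2)[CH2:2]1`. What sits on the reacting atoms? On the left, C1 carries a benzene ring, and across that ring stands an acetoxy group. C1 is joined to N4, which bears a formal positive charge, and N4 is joined to S6, which bears a formal negative charge. The other molecule is a small alkene: C7 carries a methoxy group, and C2 is a methylene end. Which bonds must change? Two new bonds form, C1-C2 and S6-C7. C2-C7 drops to a single bond, and C1-N4, drawn triple on the left, is drawn double on the right. The product on the right holds a ring of five atoms.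

As drawn, from left to right, this step is a 1,3-dipolar cycloaddition of a nitrile sulfide to an alkene.

Where was the saddle point of this step located? You have it, and the minima on both sides, as optimised at B3LYP-D3(BJ)/def2-SVP, and every other level you meet here is a single point on those geometries. Two questions stand open. How high is the barrier at each level? And how far does each level stand from the geometry's own level?

What follows is electronic energy at B3LYP-D3(BJ)/def2-SVP in the gas phase wherever nothing else is named, with each barrier counted from the separated molecules. Start at home: the calculation has a barrier of 3.9 kcal/mol in electronic energy above the separated molecules at B3LYP-D3(BJ)/def2-SVP in the gas phase. Now take the single points, one basis set after another and then one functional after another. For this same saddle point, the first of them yields a barrier of 9.4 kcal/mol in electronic energy above the separated molecules at M06-2X/6-311+G(d,p)//B3LYP-D3(BJ)/def2-SVP in the gas phase. Next comes a barrier of 10.6 kcal/mol in electronic energy above the separated molecules at M06-2X/def2-TZVP//B3LYP-D3(BJ)/def2-SVP in the gas phase. The third single point returns a barrier of 3.6 kcal/mol in electronic energy above the separated molecules at PBE0-D3(BJ)/def2-SVP//B3LYP-D3(BJ)/def2-SVP in the gas phase.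

What about the two ends of the step, the separated molecules on the left and the ring on the right? Here you start from a -42.6 kcal/mol reaction energy in electronic energy between the separate, relaxed molecules of the two sides at B3LYP-D3(BJ)/def2-SVP in the gas phase. The first single point yields a -46.1 kcal/mol reaction energy in electronic energy between the separate, relaxed molecules of the two sides at M06-2X/6-311+G(d,p)//B3LYP-D3(BJ)/def2-SVP in the gas phase. Next comes a -44.3 kcal/mol reaction energy in electronic energy between the separate, relaxed molecules of the two sides at M06-2X/def2-TZVP//B3LYP-D3(BJ)/def2-SVP in the gas phase. The third single point returns a -51.6 kcal/mol reaction energy in electronic energy between the separate, relaxed molecules of the two sides at PBE0-D3(BJ)/def2-SVP//B3LYP-D3(BJ)/def2-SVP in the gas phase.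

Now back to the barrier, and to the second question. What does each level do against the geometry's own level? Keep the same order as you go through them. In electronic energy in the gas phase, the change from B3LYP-D3(BJ)/def2-SVP to M06-2X/6-311+G(d,p)//B3LYP-D3(BJ)/def2-SVP raises the barrier, counted from the separated molecules, by 5.5 kcal/mol. Then, in electronic energy in the gas phase, the change from B3LYP-D3(BJ)/def2-SVP to M06-2X/def2-TZVP//B3LYP-D3(BJ)/def2-SVP raises the barrier, counted from the separated molecules, by 6.7 kcal/mol. Finally, in electronic energy in the gas phase, the change from B3LYP-D3(BJ)/def2-SVP to PBE0-D3(BJ)/def2-SVP//B3LYP-D3(BJ)/def2-SVP moves the barrier, counted from the separated molecules, by 0.3 kcal/mol, which counts as about the same.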